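Question: follow the reaction of `C[O-]` with `CC(C)F` along its computed path and say where the transition state lies, how the changing bonds stand there, and how high the barrier is.

The drawn structures come first. In `C[O-:1]` the oxygen O1 carries the negative formal charge and one methyl group. In `C[C@H:8]([CH3:3])[F:4]` the carbon C8 carries the fluorine F4, one hydrogen and two carbon neighbours. One neighbour is an unlabelled methyl group. The other is C3, a methyl carbon whose hydrogen H3 is the one that moves. The products are `C[OH:1]`, `C[CH:8]=[CH2:3]` and `[F-:4]`. Reading reactants against products gives the list of changes. O1-H3 forms. H3-C3 breaks. C8-F4 breaks, and the fluorine leaves as an anion. C3-C8 rises to a double bond. The negative charge drawn on oxygen at the start is drawn on fluorine at the end. The shape of the transition state in the calculation is anti.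

Three things are open. Where on the path does the transition state lie? Do the two bonds to the moving hydrogen change together or one after the other? How high is the barrier?

Two conventions are needed for the walk along the path. For the energies, what follows is electronic energy at B3LYP-D3(BJ)/ma-def2-SVP (with p functions on hydrogen) in a conductor-like polarizable continuum model of acetonitrile wherever nothing else is named, with each barrier counted from the complex of the two partners; the geometries were optimised in that medium too. For the bonds, charges are IAO charges and bond orders are Wiberg bond orders in the IAO basis.

The walk starts at the reactant end. The things to look at there are the distance from the oxygen to the hydrogen it will take, and the two bonds that must break. In the optimised path, at 3% of the stretch of the path in which the bonds change the electronic energy at B3LYP-D3(BJ)/ma-def2-SVP (with p functions on hydrogen) in a conductor-like polarizable continuum model of acetonitrile is 2.0 kcal/mol above the complex of the two partners, with O1-H3 at 1.79 Å (bond order 0.09), H3-C3 at 1.12 Å (0.85), C8-F4 at 1.44 Å (0.78).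

The next thing to look at is the top of the energy profile, with the same three bonds in view. The position of the hydrogen between its two partners is of interest there, and so is the bond from carbon to fluorine. At the top, at 31% of that stretch the energy is 15.6 kcal/mol, with O1-H3 at 1.15 Å (bond order 0.49), H3-C3 at 1.52 Å (0.40), C8-F4 at 1.60 Å (0.58). On the position of the saddle point, the transition state lies at 31% of the stretch of the path in which the bonds change.

Now the hydrogen itself. It is held by carbon at one end of the path and by oxygen at the other. How do these two changes relate? The computed bond orders show that along the path O1-H3 and H3-C3 change together.

The height of the barrier remains. The path's own geometry level yields a 15.6 kcal/mol barrier in electronic energy above the complex of the two partners at B3LYP-D3(BJ)/ma-def2-SVP (with p functions on hydrogen) in a conductor-like polarizable continuum model of acetonitrile. A single-point energy on the same structures yields a 16.3 kcal/mol barrier in electronic energy above the complex of the two partners at ωB97M-V/def2-TZVP//B3LYP-D3(BJ)/ma-def2-SVP (with p functions on hydrogen) in a conductor-like polarizable continuum model of acetonitrile.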